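`c1(C)c[c:1]([c:7](c(C)c1)[NH:3][C:6]([CH2:4]S(Cc1ccc(c(c1)N)OC)(=O)=O)=[O:2])C`

Next to the moving part sit four groups: the carbonyl oxygen O2 and the methylene C4 on C6, and the hydrogen H3 and the ring carbon C7 on N3. The methylene C4 carries the sulfonyl group, and C7 belongs to a trimethylphenyl ring with a methyl group on each neighbouring ring carbon, one of them C1. The molecule is this: `c1(C)c[c:1]([c:7](c(C)c1)[NH:3][C:6]([CH2:4]S(Cc1ccc(c(c1)N)OC)(=O)=O)=[O:2])C`. The motion is a turn about the carbon-nitrogen bond of an N-aryl amide. H3 and C7 trade places: H3 is on the side of O2 before the turn, C7 after the turn. Energies and structures stem from a neural network potential, OrbMol v2.

The forecaster began with the start, where the ring lay next to the sulfonyl-bearing methylene, and judged this the less favoured cis-type amide. The end form, with C7 beside O2, looked like the usual arrangement and also let H3 reach a sulfonyl oxygen, so the start was placed somewhat above the end and the barrier from it was taken to be smaller than that of the reverse direction. The methyl groups beside C7 were thought to hold the ring roughly perpendicular to the amide plane, which left the nitrogen lone pair to go almost wholly into the carbonyl and gave a stronger partial double bond than in a flat anilide. The electron-withdrawing sulfonyl group was expected to make C6 more demanding and to raise the barrier a little further. At the transition state the forecaster pictured N3 turning pyramidal, with its lone pair orthogonal to the carbonyl system, so that C6-N3 stretched as its double-bond character was lost. The forecaster then took an intrinsic barrier for the stable form and subtracted the extra energy of the start to reach a final figure.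

The potential was fitted to ωB97M-V/def2-TZVPD. The calculation then follows the turn from the start, over the saddle point, to the end. The measure is gas-phase electronic energy, from the starting minimum. The path requires a climb of 20.2 kcal/mol to the saddle point. The path was traced from a single starting conformer. For the barrier the forecast stood at 14.5 kcal/mol, 5.7 kcal/mol too low. The forecast also made a claim about the two ends. The end lies at -0.4 kcal/mol against the start, which counts as level. Only one of the two paths over the top was calculated.

How does the axis itself respond? Before the turn C6-N3 is 1.35 Å, at the saddle point 1.43 Å, after the turn 1.36 Å. On the axis at the saddle point the forecaster gave 1.44 Å, which is 0.01 Å too long. On the carbonyl side, the neighbouring bond offers a useful comparison. At the transition state C6-C4 stands at 1.51 Å; it is 1.52 Å before the turn and 1.52 Å after the turn.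

Which path do the groups on N3 take? The dihedral angle O2-C6-N3-H3 goes from about 5° before the turn to 51° in the transition structure and to about 165° after the turn. At the saddle point the dihedral angle O2-C6-N3-C7 comes to -76°; it is about 180° before the turn and about 5° after the turn. At the saddle point both groups on N3 lean toward O2, one on each face of the carbonyl plane. What happens at the nitrogen centre? At the transition state the total of the bond angles around N3 comes to about 340°; it is 360° before the turn and 357° after the turn. What does the trimethylphenyl ring do? The tilt about N3-C7, counted from flat, goes from about 75° before the turn to about 35° at the saddle point and to about 65° after the turn. The group joined through N3-C7 turns as well.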